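`COC(=O)C[C:3](=[CH2:6])[CH2:1][S@@:8](C)=[O:4]>>COC(=O)C[C:3]([CH2:6][O:4][S:8]C)=[CH2:1]`

`C[S@:8]([CH2:1][C:3](C=O)=[CH2:6])=[O:4]>>C[S:8][O:4][CH2:6][C:3](C=O)=[CH2:1]`

Each of the two reactions drawn here, read from left to right, is a [2,3]-sigmatropic rearrangement of an allylic sulfoxide or selenoxide (the Mislow-Evans type).

One thing separates the two starting materials: the group on C3. The (methoxycarbonyl)methyl member carries a methylene linked to a methyl ester there, and the formyl member carries an aldehyde group, its carbonyl carbon bonded straight to C3. Everything else is the same. Each molecule is an allyl methyl sulfoxide: S8 holds a methyl group and O4, and it is joined through C1 to C3, which is double-bonded to the end carbon C6.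

Both members undergo the same bond changes in one drawn step. C6-O4 forms and C1-S8 breaks. C3-C1 rises to a double bond, C6-C3 drops to a single bond, and S8-O4 drops to a single bond. At the transition state the reacting atoms form a ring of five atoms: C1, C3, C6, O4 and S8. The changed group therefore hangs on a ring member, C3, whose two neighbours in the ring, C1 and C6, are the carbons that lose and gain a bond. Each product is an allylic sulfenate: S8, still bearing its methyl group, is bonded to O4, O4 to C6, and C3 now carries C1 as a terminal methylene, with the varied group untouched.

All barriers here are electronic energies from one level, B3LYP-D3(BJ)/def2-SVP; both members' barriers are counted from the reactant at its lowest located minimum; which barrier is the lower is said only for gaps over 1.0 kcal/mol; the energies in both media rest on the geometries optimised in the gas phase.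

In the gas phase, the (methoxycarbonyl)methyl member has a barrier of 15.8 kcal/mol and the formyl member one of 13.2 kcal/mol; the formyl member's is the lower by 2.6 kcal/mol.

In a conductor-like polarizable continuum model of acetonitrile one finds a barrier of 18.7 kcal/mol for the (methoxycarbonyl)methyl member and of 15.0 kcal/mol for the formyl member: the formyl member has the lower barrier, by 3.7 kcal/mol.

Set against the gas phase, the conductor-like model of acetonitrile moves the (methoxycarbonyl)methyl member's barrier by +2.9 kcal/mol and the formyl member's by +1.8 kcal/mol; taken as the formyl member's barrier less the (methoxycarbonyl)methyl member's, the gap is -2.6 kcal/mol in the gas phase and -3.7 kcal/mol in the conductor-like model of acetonitrile, a move of 1.1 kcal/mol.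

Over 156 counted pairs, made of 125 reactions of this class, the same change of medium moves a barrier by 2.8 kcal/mol in the median and a pair's gap by 0.5 kcal/mol, sizes without sign; eight of ten gaps move by 1.2 kcal/mol or less; where the gap is called in the gas phase, in 86 pairs, the order holds in the conductor-like model of acetonitrile in 73, turns in none and is too close to call in 13; the count takes in this pair too.

As for a further pair of this class, the gap in the conductor-like model of acetonitrile is usually found within 1.2 kcal/mol of the gap in the gas phase; a barrier by itself moves by 2.8 kcal/mol in the median, at least twice as far as a gap (0.5 kcal/mol); what is counted is what the change of medium does to a pair's gap, not the error of the continuum model.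

Worked on this pair: a move of 1.1 kcal/mol, within the allowance of 1.2 kcal/mol; the order of the two holds, with the formyl member the lower in the gas phase as in the conductor-like model of acetonitrile.

How often such an estimate holds was counted on some computed cases of the class; for further cases it may hold less often.

Oxidised sulfur needs a larger basis than def2-SVP. The gas-phase barriers are better taken from ωB97M-V/def2-TZVP, which on the same geometries gives 29.9 kcal/mol for the (methoxycarbonyl)methyl member and 24.2 kcal/mol for the formyl member.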